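A sceptic starts at the reactant end of the path and reads the drawing atom by atom. The reaction as drawn is `CC(=O)O/[CH:1]=[CH:7]/[CH2:3][SiH:8](C)C>>CC(=O)O[C@H:1]([CH:7]=[CH2:3])[SiH:8](C)C`. The step drawn here, read from left to right, is a 1,3-silyl shift of an allylsilane.

On the left, Si8 carries a hydrogen and two methyl groups, and its fourth bond goes to the methylene carbon C3. C3 is joined to C7, and C7 is joined to C1 by the double bond. C1 carries one hydrogen and the ester oxygen. On the right, Si8 is bonded to C1, and C3 is a terminal methylene carbon joined to C7 by a double bond. C1 there has four different neighbours: hydrogen, the ester oxygen, C7 and Si8. Count the carbons of the chain: C1, C7 and C3, three in a row, with Si8 at one end on the left and at the other end on the right. C7 stays joined to both C1 and C3 on both sides. The methyl groups and the hydrogen on Si8 stand the same on both sides of the drawing, and so does the ester group.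

Two bonds to silicon are at stake: Si8-C3 breaks and Si8-C1 forms. In the chain, C3-C7 rises to a double bond and C7-C1 drops to a single bond.

Lengths and energies are absent from a drawing, and those are what a sceptic asks for. For the energies, unless something else is named, an energy here is an electronic energy at B3LYP-D3(BJ)/def2-SVP in the gas phase, and a barrier is counted from the minimum at the reactant end of the path. Bond orders are Wiberg bond orders in the IAO basis and charges are IAO charges.

How far is Si8 from C1, and how far from C3, near the start of the stretch in which the bonds change? 3% into the stretch of the path in which the bonds change, the electronic energy at B3LYP-D3(BJ)/def2-SVP in the gas phase stands at 29.6 kcal/mol above the minimum at the reactant end of the path; Si8-C1 is 2.81 Å long (bond order 0.03), Si8-C3 is 1.95 Å long (0.77).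

C1 and C3 are the two carbons to keep in view, and C7 stands between them. Where does the transition state lie? The transition state lies at 52% of the stretch of the path in which the bonds change.

How high does that point stand? The climb comes out as a barrier of 51.9 kcal/mol in electronic energy above the minimum at the reactant end of the path at B3LYP-D3(BJ)/def2-SVP in the gas phase. Beside it stands a barrier of 50.5 kcal/mol in electronic energy above the minimum at the reactant end of the path at ωB97M-V/def2-TZVP//B3LYP-D3(BJ)/def2-SVP in the gas phase.

And Si8 at the transition state: how far is it from C1, and how far from C3? 52% into the stretch of the path in which the bonds change, the electronic energy at B3LYP-D3(BJ)/def2-SVP in the gas phase stands at 51.9 kcal/mol above the minimum at the reactant end of the path; Si8-C1 is 2.36 Å long (bond order 0.24), Si8-C3 is 2.35 Å long (0.23). The point at 52% of that stretch is not the path's end: its energy stands 49.8 kcal/mol above the minimum at the product end of the path. The calculation finds a reaction energy of 2.1 kcal/mol in electronic energy between the minima at the two ends of the path at B3LYP-D3(BJ)/def2-SVP in the gas phase.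

How far has the bond order moved at the transition state? The two forming and breaking bonds have made 51% of their change in bond order at the transition state, on average: by that measure (under 40% early, over 60% late) it is central; where it lies on the way, in per cent of the stretch, is another measure. Along the path the bonds change in one stage.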